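`c1ccc([N-:1][N+:5]#[CH:8])cc1.c1csc([C:2]#[CH:9])c1`

A phenyl ring sits on N1 of `c1ccc([N-:1][N+:5]#[CH:8])cc1`; N5 stands between N1 and C8, and C8 carries one hydrogen. The alkyne `c1csc([C:2]#[CH:9])c1` has a hydrogen on C9 and a 2-thienyl ring on C2, while the alkyne `C[C:2]#[CH:9]` has a methyl group on C2. Nothing else differs between the two reactions. The reaction as drawn for the 2-thienyl member is `c1ccc([N-:1][N+:5]#[CH:8])cc1.c1csc([C:2]#[CH:9])c1>>c1ccc(-[n:1]2[n:5][cH:8][cH:9][c:2]2-c2cccs2)cc1`. Two bonds form, C8-C9 and N1-C2. The product ring has five atoms. The group that changes stands on C2, an atom of the new bond N1-C2.

What should the change do to the barrier? The forecaster reasoned that a 2-thienyl ring would extend the pi system of the alkyne. It expected the occupied frontier orbital to go up and the empty one to go down, so that the alkyne would interact more strongly with the dipole in either direction of electron flow. A methyl group should offer no such extended conjugation. The forecaster concluded that the 2-thienyl member would have the lower barrier, and it also guessed the size of the gap.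

The level is ωB97M-V/def2-TZVP//B3LYP-D3(BJ)/def2-SVP in the gas phase, the energies are given in electronic energy and a barrier is counted from the separated molecules, unless something else is named. The blind forecast that the 2-thienyl member would have the lower barrier holds: the barrier in electronic energy above the separated molecules at ωB97M-V/def2-TZVP//B3LYP-D3(BJ)/def2-SVP in the gas phase for the methyl member, 8.7 kcal/mol, is higher than that for the 2-thienyl member, 6.1 kcal/mol. On the size of the gap, the blind forecast of 2.5 kcal/mol for the gap by which the 2-thienyl member would lie below the other, both barriers taken in electronic energy above the separated molecules at ωB97M-V/def2-TZVP//B3LYP-D3(BJ)/def2-SVP in the gas phase, came out 0.1 kcal/mol too small, which counts as a hit. In the calculation, the barrier in electronic energy above the separated molecules at ωB97M-V/def2-TZVP//B3LYP-D3(BJ)/def2-SVP in the gas phase of the 2-thienyl member lies 2.6 kcal/mol below that of the methyl member. How do the two barriers stand at the level of the geometries? The barrier in electronic energy above the separated molecules at B3LYP-D3(BJ)/def2-SVP in the gas phase for the methyl member, 5.0 kcal/mol, is higher than that for the 2-thienyl member, 1.1 kcal/mol.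

What do the two transition states look like? In each member the reacting atoms form a ring of five atoms. The varied group stands on C2. The bond to ask about next is N1-C2. In the optimised structures, N1-C2 at the transition state of the 2-thienyl member, 2.71 Å, is longer than that bond at the transition state of the methyl member, 2.60 Å.

What of the other forming bond, C8-C9, and of the charges on the reacting atoms? Throughout, charges are IAO charges and bond orders are Wiberg bond orders in the IAO basis, at B3LYP-D3(BJ)/def2-SVP. The two members are about the same in the C8-C9 distance, the charge on C8 and the charge on N1, all at the transition state. The two alkyne carbons remain. On C2, the atom bearing the group, the charge on C2 at the transition state of the methyl member, 0.00 e, is more positive than that at the transition state of the 2-thienyl member, -0.03 e. On C9, at the other end of the alkyne, the charge on C9 at the transition state of the methyl member, -0.25 e, is more negative than that at the transition state of the 2-thienyl member, -0.21 e.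

Where on the path do these saddle points stand? The transition state is early in both members.

And where does the step end? The products are `c1ccc(-[n:1]2[n:5][cH:8][cH:9][c:2]2-c2cccs2)cc1` and `C[c:2]1[cH:9][cH:8][n:5][n:1]1-c1ccccc1`, each with the group on C2 next to the N1 that bears the phenyl ring. The reaction energy in electronic energy between the separate, relaxed molecules of the two sides at ωB97M-V/def2-TZVP//B3LYP-D3(BJ)/def2-SVP in the gas phase for the methyl member, -108.7 kcal/mol, and that for the 2-thienyl member, -109.5 kcal/mol, are about the same.

Which distance goes with the barrier in this pair? In this pair the lower barrier in electronic energy above the separated molecules at ωB97M-V/def2-TZVP//B3LYP-D3(BJ)/def2-SVP in the gas phase goes with the longer N1-C2 distance at the transition state.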